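Reading `O=[N+]([O-])c1cccc([C:3]2=[C:4](C(F)(F)F)[CH2:2][C:6](=[O:8])[CH2:5]2)c1>>[O+:8]#[C-:6].O=[N+]([O-])c1cccc([C:3](=[CH2:5])[C:4](C(F)(F)F)=[CH2:2])c1` as drawn, the groups come first. C3 carries a meta-nitrophenyl ring and C4 carries a trifluoromethyl group, and these two atoms share the ring's carbon-carbon double bond. Neither C3 nor C4 bears a hydrogen. C2 and C5 are methylene carbons, C2 attached to C4 and C5 attached to C3, and each of them is bonded to the carbonyl carbon C6, which holds O8. The ketone is a five-membered ring, with the carbonyl opposite the double bond. The nitro group, with its formal charges on nitrogen and one oxygen, stands meta on the aryl ring and touches none of the labelled atoms.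

As drawn, from left to right, this step is a cheletropic loss of carbon monoxide from a cyclic ketone to a diene.

Two bonds break, C5-C6 and C2-C6, and these are the two ring bonds at the carbonyl carbon. With them gone, C6 keeps O8 as its one partner, and C6-O8 goes from the drawn double bond to the triple bond of carbon monoxide, with a formal negative charge on C6 and a formal positive charge on O8. Nothing in this step joins two atoms that were apart. C5-C3 rises to a double bond and C4-C2 rises to a double bond, while C3-C4 drops to a single bond. The organic product is an open chain, a diene with C5 and C2 as its two methylene ends. C3 still bears the meta-nitrophenyl ring, C4 still bears the trifluoromethyl group, and the five-membered ring is gone.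

Electronic energies in the gas phase, barriers from the reactant at its lowest located minimum; both levels on geometries from B3LYP-D3(BJ)/def2-SVP. The barrier of this step: 56.6 kcal/mol at B3LYP/def2-SVP; 54.9 kcal/mol at B3LYP-D3(BJ)/def2-SVP; the move, -1.7 kcal/mol. The 378 steps of its class computed alike show -1.1 kcal/mol in the median for that change, eight of ten between -1.8 kcal/mol and -0.6 kcal/mol: this step lies inside that span. Add the class's median to a barrier at B3LYP/def2-SVP: in eight of ten or more of these steps the sum lay within 0.7 kcal/mol of the barrier at B3LYP-D3(BJ)/def2-SVP; on a next step of the class allow for as much. This step's own sum, 55.5 kcal/mol, misses its barrier at B3LYP-D3(BJ)/def2-SVP by 0.6 kcal/mol: within the allowance.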